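The task is to trace the reaction `C[CH2:8][C@@:4](N)(O)/[CH:6]=[NH+:5]\[NH-:1]>>C[CH2:8][NH:1][NH:5]/[CH:6]=[C:4](\N)O` along its path, to locate its transition state and to give its barrier.

The answer starts from the reactant, `C[CH2:8][C@@:4](N)(O)/[CH:6]=[NH+:5]\[NH-:1]`. C4 carries four groups: an ethyl group bound through its methylene carbon C8, an amino group, a hydroxyl group and C6. C4 is a stereocentre as drawn. C6 bears one hydrogen and is double-bonded to N5. N5 holds one hydrogen and a formal positive charge, and its neighbour N1 holds one hydrogen and a formal negative charge. The reactant is thus neutral overall, with its two formal charges on adjacent nitrogens.

The product is `C[CH2:8][NH:1][NH:5]/[CH:6]=[C:4](\N)O`. There the ethyl group stands on N1, the amino and hydroxyl groups stay on C4, and no formal charge remains. N1, N5 and C6 each still carry one hydrogen, so no hydrogen changes place. The chain of N1, N5, C6 and C4 is present in both structures, in that sequence of atoms. Read side by side, the two structures show the ethyl group moving from C4 to N1. C8-N1 forms, a new bond, and C8-C4 breaks. N5-C6 drops to a single bond, and C4-C6 rises to a double bond. The methyl carbon of the ethyl group stands outside the bonds that change. Neither drawn structure holds a ring. The reacting atoms C8, C4, C6, N5 and N1 form a ring of five atoms at the transition state.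

The numbers need two conventions. What follows is electronic energy at B3LYP-D3(BJ)/def2-SVP in the gas phase wherever nothing else is named, with each barrier counted from the minimum at the reactant end of the path. Also, the bond orders are of Wiberg's kind, in the IAO basis.

The atoms to look at along the path are C8 and its two partners, C4 and N1. 1% into the stretch of the path in which the bonds change, the electronic energy at B3LYP-D3(BJ)/def2-SVP in the gas phase stands at 19.0 kcal/mol above the minimum at the reactant end of the path; C8-N1 is 2.71 Å long (bond order 0.04), C8-C4 is 1.76 Å long (0.88).

Where does the transition state lie? The transition state comes at 49% of the stretch of the path in which the bonds change, and judged by how far the bond changes have come, the transition state is central.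

How high is it? The calculation finds a barrier in electronic energy above the minimum at the reactant end of the path at B3LYP-D3(BJ)/def2-SVP in the gas phase that comes to 51.7 kcal/mol. Beside that value stands a barrier in electronic energy above the minimum at the reactant end of the path at ωB97M-V/def2-TZVP//B3LYP-D3(BJ)/def2-SVP in the gas phase that comes to 57.8 kcal/mol. The path runs in one stage.

The bonds to look at now are C8-N1 and C8-C4. 97% into the stretch of the path in which the bonds change, the electronic energy at B3LYP-D3(BJ)/def2-SVP in the gas phase stands at 16.6 kcal/mol above the minimum at the reactant end of the path; C8-N1 is 1.70 Å long (bond order 0.91), C8-C4 is 2.69 Å long (0.03). The point at 97% of that stretch is not the path's end: its energy stands 28.2 kcal/mol above the minimum at the product end of the path. The step has a reaction energy in electronic energy between the minima at the two ends of the path at B3LYP-D3(BJ)/def2-SVP in the gas phase that comes to -11.6 kcal/mol.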